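Question: in the addition drawn below, is it the central nitrogen of the azide group whose charge changes most on the way to the transition state?

`C=CC[N:5]=[N+:2]=[N-:9].CC[C:1](C)=[CH2:3]>>C=CC[N:5]1[N:2]=[N:9][C@:1](C)(CC)[CH2:3]1`

An allyl azide meets an alkene whose inner carbon bears a methyl and an ethyl group. Two bonds form, N5-C3 and N9-C1, and a ring of five atoms closes.

As to the molecules, partner A is `C=CC[N:5]=[N+:2]=[N-:9]`, which bears N2, N5 and N9, and partner B is `[CH2:3]=[C:1](C)CC`, which bears C1 and C3. In the calculation at the reactant end of the path the two partners lie side by side in one complex.

Reactant end of the path, transition state, product end: in that order, the labelled atoms' IAO charges, at B3LYP-D3(BJ)/def2-SVP, in e: N5 -0.29, -0.20, -0.10; N2 0.33, 0.18, -0.03; N9 -0.20, -0.19, -0.22; C3 -0.32, -0.26, -0.18; C1 0.04, 0.02, 0.11.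

N2 is the central nitrogen of the azide group, drawn with a formal positive charge between N5 and N9, and among the labelled atoms N2 has become more negative by 0.15 e on the way to the transition state, more than any other. Most of the shift in charge on the labelled atoms comes after the transition state.

Bond by bond, the Wiberg order (IAO basis, at B3LYP-D3(BJ)/def2-SVP) at the reactant end of the path, the transition state, the product end: N5-C3 0.00, 0.32, 0.98; N9-C1 0.00, 0.33, 0.95; N5-N2 1.54, 1.43, 1.16; C3-C1 1.91, 1.53, 0.97; N2-N9 2.30, 2.08, 1.80.

The synchronicity at the transition state is 0.98: it is counted only over the bonds that form or break (N5-C3 and N9-C1), not over those that only change their order, and 1 would mean that all of them have gone through the same share of their change in bond order. The azide group of three nitrogens and the double bond of the alkene each change shape on the way: to reach its shape at the transition state partner A needs 21.9 kcal/mol of electronic energy and partner B 7.9 kcal/mol at B3LYP-D3(BJ)/def2-SVP in the gas phase: the larger part of the distortion is partner A's. Against that cost the azide and the alkene show an electronic interaction energy of -14.9 kcal/mol between the two distorted partners at the transition state at B3LYP-D3(BJ)/def2-SVP in the gas phase. The Wiberg orders of an atom's own changing bonds, summed at the reactant end of the path, then at the transition state, then at the product end: N2 (N5-N2 and N2-N9): 3.84, 3.51, 2.96, with a value at the transition state that is neither its lowest nor its highest by as much as 0.10.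

For the closing of the ring of three nitrogens and two carbons the calculation finds a 21.8 kcal/mol barrier in electronic energy above the separated molecules at ωB97M-V/def2-TZVP//B3LYP-D3(BJ)/def2-SVP in the gas phase.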